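What has to be known before any number deserves trust? Start with the step itself: `CC/[CH:6]=[CH:9]/[CH:1]=[CH2:3].c1coc(C[CH:5]=[O:8])c1>>CC[C@H:6]1[CH:9]=[CH:1][CH2:3][C@H:5](Cc2ccco2)[O:8]1`. C6 carries the ethyl group, and C3 is the methylene end of the diene chain. C5 is the aldehyde carbon: it holds O8 by a double bond, one hydrogen, and a methylene group that links it to a furan ring. As drawn, from left to right, this step is a hetero-Diels-Alder reaction of a diene with a heterodienophile.

Which bonds have to change? C3-C5 forms and C6-O8 forms, so a ring of six atoms closes through C3, C5, O8, C6, C9 and C1. C5-O8 drops to a single bond, C1-C9 rises to a double bond, and C3-C1 and C9-C6 each drop to a single bond.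

The drawing carries no energy, and every barrier is a barrier at some level. Which level found the structures? The saddle point and the minima on both sides were optimised at B3LYP-D3(BJ)/def2-SVP, and every other level here is a single point on those geometries. At the saddle point the reacting atoms form a ring of six atoms, and the shape is exo. How high is the barrier at the level that found these structures? What do the other levels give for them? By how much does each differ from the geometry's own level?

Unless something else is named, barriers are counted from the separated molecules and given in electronic energy, in the gas phase, at B3LYP-D3(BJ)/def2-SVP. The calculation assigns the step a 15.7 kcal/mol barrier in electronic energy above the separated molecules at B3LYP-D3(BJ)/def2-SVP in the gas phase. The first single point on these structures returns an 18.1 kcal/mol barrier in electronic energy above the separated molecules at M06-2X/6-31G(d)//B3LYP-D3(BJ)/def2-SVP in the gas phase. The second single point yields a 22.8 kcal/mol barrier in electronic energy above the separated molecules at ωB97X-D/def2-TZVP//B3LYP-D3(BJ)/def2-SVP in the gas phase.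

Now the reaction energies. The geometry's own level assigns the step a -29.0 kcal/mol reaction energy in electronic energy between the separate, relaxed molecules of the two sides at B3LYP-D3(BJ)/def2-SVP in the gas phase. The first single point returns a -35.9 kcal/mol reaction energy in electronic energy between the separate, relaxed molecules of the two sides at M06-2X/6-31G(d)//B3LYP-D3(BJ)/def2-SVP in the gas phase. The second single point yields a -29.1 kcal/mol reaction energy in electronic energy between the separate, relaxed molecules of the two sides at ωB97X-D/def2-TZVP//B3LYP-D3(BJ)/def2-SVP in the gas phase.

What separates each single point from the geometry's own level at the barrier? In electronic energy in the gas phase, the change from B3LYP-D3(BJ)/def2-SVP to M06-2X/6-31G(d)//B3LYP-D3(BJ)/def2-SVP raises the barrier, counted from the separated molecules, by 2.4 kcal/mol. As for the second single point, in electronic energy in the gas phase, the change from B3LYP-D3(BJ)/def2-SVP to ωB97X-D/def2-TZVP//B3LYP-D3(BJ)/def2-SVP raises the barrier, counted from the separated molecules, by 7.1 kcal/mol.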